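`CCO[C:1]1=[CH:7][C@H:8](OC)[C:6]1=O>>CCO[C:1](/[CH:7]=[CH:8]/OC)=[C:6]=O`

`CO[C@H:8]1[CH:7]=[C:1](C(=O)N(C)C)[C:6]1=O>>CO/[CH:8]=[CH:7]/[C:1](C(=O)N(C)C)=[C:6]=O`

The pair shown is made of two reactions of a single class: from left to right as drawn, an electrocyclic ring opening of a cyclobutenone to a vinylketene each time.

One group separates the two structures: the ethoxy member bears an ethoxy group on C1, joined through its oxygen, and the dimethylcarbamoyl member bears a dimethylcarbamoyl group on C1, joined through its carbonyl carbon. Each left-hand side is a four-membered ring with a ketone and a methoxy substituent. Its ring atoms run C1, C7, C8, C6 and back to C1, with the carbonyl at C6, the methoxy group on C8 and the ring double bond at C1-C7. Each right-hand side is an open chain: a ketene unit in which C1 is doubly bonded to C6, and on C1 a trans alkene from C7 to C8 that ends in the methoxy group. The bond changes are the same in both members. C6-C8 breaks. C6-C1 rises to a double bond. C7-C8 rises to a double bond. C1-C7 drops to a single bond. On both sides of each reaction the changed group is attached directly to C1, an atom whose bonds to C6 and C7 change, and it stands two bonds from C7 and C6 alike; none of its own bonds is among those that change.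

Reactants and products keep their gas-phase structures, and the solvent model is applied to these in a single-point calculation; either member's reaction energy is a difference between the reactant and the product, each at its lowest located minimum: right-hand side less left-hand side; lower means further towards the negative; at 1.0 kcal/mol or less apart, two reaction energies are too close to call; the level B3LYP-D3(BJ)/def2-SVP and electronic energy are common to the four reaction energies.

For the reaction energy in the gas phase the calculation returns 7.7 kcal/mol for the ethoxy member and -8.3 kcal/mol for the dimethylcarbamoyl member; the dimethylcarbamoyl member's reaction energy is the lower of the two, by 16.0 kcal/mol.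

The ethoxy member's reaction energy in a conductor-like polarizable continuum model of acetonitrile amounts to 8.6 kcal/mol, the dimethylcarbamoyl member's to -7.7 kcal/mol; the dimethylcarbamoyl member's reaction energy is the lower of the two, by 16.3 kcal/mol.

On paper, the dimethylcarbamoyl member's reaction forwards and the ethoxy member's backwards add up to an exchange, whose energy is the dimethylcarbamoyl member's reaction energy less the ethoxy member's.

On going from the gas phase to the conductor-like model of acetonitrile the reaction energy of the ethoxy member shifts by +0.9 kcal/mol, the one of the dimethylcarbamoyl member by +0.6 kcal/mol; with its sign, the difference is -16.0 kcal/mol before and -16.3 kcal/mol after the change, 0.3 kcal/mol apart.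

The count for this class covers 275 pairs built from 256 reactions: signs aside, the median is 1.8 kcal/mol for a reaction energy's shift and 0.5 kcal/mol for a difference's change, and 1.0 kcal/mol bounds the change in eight pairs out of ten; 198 pairs can be ranked in the gas phase, and in the conductor-like model of acetonitrile the ranking is unchanged in 184, reversed in none and lost, as too close, in 14; this pair was itself counted.

Looking ahead to the next pair of this class, no correction is applied: the difference in the gas phase is taken over in the conductor-like model of acetonitrile, and eight times out of ten that misses by 1.0 kcal/mol or less; the ranking is kept in 184 of 198 ranked pairs; for a single reaction energy the median shift is 1.8 kcal/mol, two times the difference's 0.5 kcal/mol or more; the 1.0 kcal/mol reflects how the differences scatter, not how accurate the continuum model is.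

This pair: a change of 0.3 kcal/mol in the difference, within the 1.0 kcal/mol that covers eight pairs in ten; the dimethylcarbamoyl member stays the lower member, in the gas phase and in the conductor-like model of acetonitrile.

How often such an estimate holds was counted on some computed cases of the class; for further cases it may hold less often.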